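`O/[C-:8]=[NH+:6]/C1CC1.C[CH3:2]`

A barrier for this step comes in two kinds of energy: how far is it corrected between them, and what margin do I keep on a further step?

Start with the drawing, where C8 bears a hydroxyl group and a negative formal charge, its double-bond partner N6 bears a hydrogen, a cyclopropyl group and a positive formal charge, and the other molecule is ethane, with C2 carrying a methyl group and H2: `O/[C-:8]=[NH+:6]/C1CC1.C[CH3:2]>>C[CH2:2][CH:8](O)[NH:6]C1CC1`. What changes in this step is this: a carbon-carbon bond forms, a carbon-hydrogen bond forms, a carbon-hydrogen bond breaks and a carbon-nitrogen double bond becomes a single bond; the class of this step holds steps that start from two molecules, taken from a public data set and computed anew, that share one pattern of such changes with it. In the steps of one class the same bonds change and the same ones share an atom; the members have at most 10 non-hydrogen atoms.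

The molecule with the cyclopropyl group is neutral overall, its two formal charges sitting on the neighbouring atoms C8 and N6. As drawn, C8 holds no hydrogen, and its bonds run to the hydroxyl oxygen and to N6. Its partner ethane carries no formal charge; C2 is one of its two carbons, and H2 is one of its six hydrogens.

In this step C2-H2 breaks. Two bonds form, both at C8: C8-H2 and C8-C2. In the same step C8-N6 drops to a single bond. At the saddle point C2, H2 and C8 form a ring of three atoms, and N6 lies outside it.

The product carries no formal charge. C8 now bears the former H2, an ethyl group attached through C2, the hydroxyl oxygen and N6, and N6 now bears one hydrogen, the cyclopropyl group and C8.

Both barriers count from the separated molecules, at B3LYP-D3(BJ)/def2-SVP, with geometries and harmonic frequencies of that level, as ideal gases at 298.15 K and 1 atm each; in this class two molecules meet at the saddle point. To reach a free energy of activation the electronic barrier is corrected for zero-point energy, for thermal enthalpy and, through minus the temperature times its change, for entropy. A correction of +8.6 kcal/mol leads from this step's barrier of 36.9 kcal/mol in electronic energy to 45.5 kcal/mol in free energy. Taken alone the entropy term amounts to +10.2 kcal/mol; joining two freely moving molecules into one unit at the saddle point trades translation and rotation for vibration. Four in five of 38 counted steps of the class show a correction from +7.8 kcal/mol to +10.6 kcal/mol, median +9.3 kcal/mol; this step's correction lies inside that range. With only the electronic barrier of a further step in hand: add 9.3 kcal/mol, keep 1.5 kcal/mol as margin; at least four of five counted steps lay inside. For this step the sum is 46.2 kcal/mol, the computed barrier 45.5 kcal/mol: a gap of 0.7 kcal/mol, inside the margin. With the geometries unchanged, a better level, ωB97M-V/def2-TZVP, gives this step an electronic barrier of 46.7 kcal/mol.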